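`COCC[C:9](C)([CH3:7])[Se@:8](C)=[O:10]`

Which hydrogen does the oxygen on selenium pick up in this molecule, a methyl hydrogen or a methylene hydrogen?

Start with what the two paths share. Both begin from one skeleton, drawn as `COC[CH2:2][C:9](C)(C)[Se@@:8](C)=[O:10]`. Read it from the selenium: Se8 carries a methyl group and a doubly bonded oxygen, O10, and it is attached to C9. That carbon bears two methyl groups and a chain that ends in a methoxy group. On either path the bond C9-Se8 breaks, Se8-O10 drops from a double to a single bond, O10 receives a hydrogen from a carbon next to C9, and the selenium leaves in one small molecule, `C[Se]O`.

The fork lies in the carbon that gives up its hydrogen. On the methylene hydrogen path it is C2, the chain carbon attached to C9: `COC[CH2:2][C:9](C)(C)[Se@@:8](C)=[O:10]>>COC[CH:2]=[C:9](C)C.C[Se:8][OH:10]`. Here H2-C2 breaks, H2-O10 forms, and C2-C9 rises to a double bond. The alkene from this path is `COC[CH:2]=[C:9](C)C`. On the methyl hydrogen path it is C7, one of the two methyl carbons on C9: `COCC[C:9](C)([CH3:7])[Se@:8](C)=[O:10]>>COCC[C:9](C)=[CH2:7].C[Se:8][OH:10]`. Here H7-C7 breaks, H7-O10 forms, and C7-C9 rises to a double bond. The alkene from this path is `C=C(C)CCOC`. The reactants drawn for the two paths are mirror images, but either enantiomer can take either path.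

Three things are open. How far have the changing bonds come on each path? How high is each barrier? And can the calculation separate the two paths?

Before we look at the structures, one convention: the bond orders are of Wiberg's kind, in the IAO basis and the charges are IAO charges, at B3LYP-D3(BJ)/def2-SVP.

Take the methylene hydrogen path. The optimised structure has 1.31 Å for H2-O10 and 1.31 Å for H2-C2 and 2.57 Å for C9-Se8 at the transition state of the methylene hydrogen path. At the transition state of the methylene hydrogen path, H2-C2 and H2-O10 are about equally far along, and at the transition state of the methylene hydrogen path, C9-Se8 and H2-C2 are about equally far along.

Now the methyl hydrogen path, where the computed structure has 1.28 Å for H7-O10 and 1.33 Å for H7-C7 and 2.55 Å for C9-Se8 at the transition state of the methyl hydrogen path. At the transition state of the methyl hydrogen path, H7-O10 and H7-C7 are about equally far along. For the position along the path, the transition state is central in both paths.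

Now for the heights. Throughout, energies are given in electronic energy at ωB97M-V/def2-TZVP//B3LYP-D3(BJ)/def2-SVP in the gas phase and a barrier is counted from the reactant at its lowest located minimum, unless something else is named. In the calculation, the barrier in electronic energy above the reactant at its lowest located minimum at ωB97M-V/def2-TZVP//B3LYP-D3(BJ)/def2-SVP in the gas phase on the methyl hydrogen path, 24.9 kcal/mol, and that on the methylene hydrogen path, 25.2 kcal/mol, are about the same. Put as a gap, the barrier in electronic energy above the reactant at its lowest located minimum at ωB97M-V/def2-TZVP//B3LYP-D3(BJ)/def2-SVP in the gas phase of the methylene hydrogen path and that of the methyl hydrogen path lie 0.3 kcal/mol apart, which counts as about the same. The verdict on the two paths is plain: the methyl hydrogen path and the methylene hydrogen path lie too close to name a winner.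

What about the two finished sides of the reaction? Here the reaction energy in electronic energy between the separate, relaxed molecules of the two sides at ωB97M-V/def2-TZVP//B3LYP-D3(BJ)/def2-SVP in the gas phase on the methyl hydrogen path, 3.8 kcal/mol, and that on the methylene hydrogen path, 3.3 kcal/mol, are about the same.

Then what sets the two transition states apart? To begin with the common ground, the two paths are about the same in the C9-Se8 distance and the charge on O10, all at the transition state. The contrast lies at selenium, where the charge on Se8 at the transition state of the methyl hydrogen path, 0.68 e, is more positive than that at the transition state of the methylene hydrogen path, 0.65 e. Look also at the carbon that gives up its hydrogen: the methyl hydrogen path has C7 with a charge of -0.44 e at the transition state of the methyl hydrogen path, and the methylene hydrogen path has C2 with a charge of -0.30 e at the transition state of the methylene hydrogen path.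

One further pair of barriers remains to set beside the first: the barrier in electronic energy above the reactant at its lowest located minimum at B3LYP-D3(BJ)/def2-SVP in the gas phase on the methylene hydrogen path, 16.5 kcal/mol, is lower than that on the methyl hydrogen path, 17.8 kcal/mol.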